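On the left of `CC(C)/[CH:9]=[S+:2]/[O-:3].COC(=O)O[CH:1]=[CH2:8]>>COC(=O)O[C@@H:1]1[O:3][S:2][C@@H:9](C(C)C)[CH2:8]1`, C9 carries an isopropyl group and one hydrogen and is doubly bonded to S2, which bears a formal positive charge; S2 is also bonded to O3, which bears a formal negative charge. In the partner, C1 carries the oxygen of a methoxycarbonyloxy group, whereas C8 is a bare methylene end. As drawn, from left to right, this step is a 1,3-dipolar cycloaddition of a sulfine (a thiocarbonyl oxide) to an alkene. This sulfine has two forms, and this step starts from the one with the larger group on carbon across from the oxygen; its barrier and reaction energy count from that form alone. On the right, the new bonds C9-C8 and O3-C1 close a five-membered ring of C1, O3, S2, C9 and C8. C9-S2 drops to a single bond, and C8-C1 drops to a single bond. The transition state is exo, with the methoxycarbonyloxy group as the reference group. How high does this saddle point stand above the two separated molecules? What happens to that figure as the kind of energy changes, and what do other levels of theory and other media give for the same structures?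

Unless the sentence names something else, read every energy as electronic energy at ωB97M-V/def2-TZVP on geometries from B3LYP-D3(BJ)/def2-SVP in the gas phase and every barrier as measured from the separated molecules. For this saddle point, the calculation gives a 19.8 kcal/mol barrier in electronic energy above the separated molecules at ωB97M-V/def2-TZVP//B3LYP-D3(BJ)/def2-SVP in the gas phase. The first correction brings a 21.4 kcal/mol barrier in electronic energy with zero-point energy above the separated molecules at ωB97M-V/def2-TZVP//B3LYP-D3(BJ)/def2-SVP in the gas phase. Next in line comes a 20.7 kcal/mol barrier in enthalpy above the separated molecules at ωB97M-V/def2-TZVP//B3LYP-D3(BJ)/def2-SVP in the gas phase. The harmonic treatment of the next kind of energy yields a 34.8 kcal/mol barrier in free energy (harmonic, 1 atm) above the separated molecules at ωB97M-V/def2-TZVP//B3LYP-D3(BJ)/def2-SVP in the gas phase. In the treatment of low modes after Grimme, the entropy of each vibration lies between that of a harmonic oscillator and that of a free rotor, closer to the rotor the softer the vibration, while zero-point energy and enthalpy stay harmonic. This treatment yields a 35.7 kcal/mol barrier in free energy (low modes after Grimme, 1 atm) above the separated molecules at ωB97M-V/def2-TZVP//B3LYP-D3(BJ)/def2-SVP in the gas phase. A change of standard state gives a 32.9 kcal/mol barrier in free energy (harmonic, 1 M) above the separated molecules at ωB97M-V/def2-TZVP//B3LYP-D3(BJ)/def2-SVP in the gas phase. Its counterpart for the softened vibrations is a 33.8 kcal/mol barrier in free energy (low modes after Grimme, 1 M) above the separated molecules at ωB97M-V/def2-TZVP//B3LYP-D3(BJ)/def2-SVP in the gas phase.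

The level of theory is the next thing to vary: one set of structures, the saddle point and the minima on both sides as optimised at B3LYP-D3(BJ)/def2-SVP, gives a barrier in electronic energy above the separated molecules in the gas phase of 7.6 kcal/mol at B3LYP-D3(BJ)/def2-SVP, 18.2 kcal/mol at B3LYP/6-31G(d), 16.5 kcal/mol at PBE0-D3(BJ)/def2-TZVP, 12.7 kcal/mol at ωB97X-D/def2-SVP and 19.8 kcal/mol at ωB97M-V/def2-TZVP. Taken one by one, going from B3LYP-D3(BJ)/def2-SVP to B3LYP/6-31G(d)//B3LYP-D3(BJ)/def2-SVP, in electronic energy in the gas phase, raises the barrier, counted from the separated molecules, by 10.6 kcal/mol. Likewise, going from B3LYP-D3(BJ)/def2-SVP to PBE0-D3(BJ)/def2-TZVP//B3LYP-D3(BJ)/def2-SVP, in electronic energy in the gas phase, raises the barrier, counted from the separated molecules, by 8.9 kcal/mol. In the same way, going from B3LYP-D3(BJ)/def2-SVP to ωB97X-D/def2-SVP//B3LYP-D3(BJ)/def2-SVP, in electronic energy in the gas phase, raises the barrier, counted from the separated molecules, by 5.1 kcal/mol.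

The medium is the last thing to vary. For the polar solvent of the pair, at B3LYP-D3(BJ)/def2-SVP, in electronic energy, a conductor-like polarizable continuum model of acetonitrile in place of the gas phase raises the barrier, counted from the separated molecules, by 2.8 kcal/mol, and at B3LYP-D3(BJ)/def2-SVP, in electronic energy, the SMD (solvation model based on density) continuum model of acetonitrile in place of the gas phase raises the barrier, counted from the separated molecules, by 1.9 kcal/mol. For the other solvent, at B3LYP-D3(BJ)/def2-SVP, in electronic energy, a conductor-like polarizable continuum model of toluene in place of the gas phase raises the barrier, counted from the separated molecules, by 1.6 kcal/mol, and at B3LYP-D3(BJ)/def2-SVP, in electronic energy, the SMD (solvation model based on density) continuum model of toluene in place of the gas phase raises the barrier, counted from the separated molecules, by 1.2 kcal/mol.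

The path ends at the ring `COC(=O)O[C@H]1C[C@H](C(C)C)SO1`. The step closes with a reaction energy that comes to -38.5 kcal/mol in electronic energy between the minima at the two ends of the path at B3LYP-D3(BJ)/def2-SVP in the gas phase. It also shows a reaction energy that comes to -33.3 kcal/mol in electronic energy between the minima at the two ends of the path at ωB97M-V/def2-TZVP//B3LYP-D3(BJ)/def2-SVP in the gas phase.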